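`O=[C:9]=[C:2](C1CCC1)/[CH:4]=[CH:8]\[CH:7]=[CH2:5]`

A cyclobutyl group sits on C2, the substituted carbon of the ketene, in the reaction `O=[C:9]=[C:2](C1CCC1)/[CH:4]=[CH:8]\[CH:7]=[CH2:5]>>O=[C:9]1[CH2:5][CH:7]=[CH:8][CH:4]=[C:2]1C1CCC1`. As drawn, from left to right, this step is a six-electron ring closure of a dienylketene to a cyclohexa-2,4-dienone. C2 bears the cyclobutyl group and C4, and it is double-bonded to C9, which carries the oxygen and bears no hydrogen. The cyclobutyl group is attached through one of its ring carbons, and none of its bonds stands among those that change. From C4 a chain of four carbons runs out to C5. C4 and C8 each bear one hydrogen and share a double bond, drawn with C2 and C7 cis across it. C8 is singly bonded to C7, and C7, which bears one hydrogen, is double-bonded to C5, a methylene end. The reactant is thus an open chain of six carbons, C9, C2, C4, C8, C7 and C5, with the oxygen on one end and two hydrogens on the other. The step joins these two ends: C9-C5 forms, and it is the one bond that forms. Nothing breaks outright, and no hydrogen changes its carbon. Along the chain the bond orders change in turn. C9-C2 drops to a single bond, C2-C4 rises to a double bond, C4-C8 drops to a single bond, C8-C7 rises to a double bond, and C7-C5 drops to a single bond. The product holds a six-membered carbon ring, in which C9 bears the carbonyl oxygen, C5 its two hydrogens as a ring methylene, and C2 the cyclobutyl group. Electronic energies in the gas phase, barriers from the reactant at its lowest located minimum; both levels on geometries from B3LYP-D3(BJ)/def2-SVP. The barrier of this step: 10.0 kcal/mol at B3LYP-D3(BJ)/def2-SVP; 12.3 kcal/mol at ωB97M-V/def2-TZVP; the move, +2.3 kcal/mol. The 66 steps of its class computed alike show +2.7 kcal/mol in the median for that change, eight of ten between +2.2 kcal/mol and +3.2 kcal/mol: this step lies inside that span. The barrier at B3LYP-D3(BJ)/def2-SVP with the class's median added came within 0.5 kcal/mol of the barrier at ωB97M-V/def2-TZVP in eight of ten or more of these steps: allow for as much on a next step of the class. This step's own sum, 12.7 kcal/mol, misses its barrier at ωB97M-V/def2-TZVP by 0.4 kcal/mol: within the allowance; without the median added the miss is 2.3 kcal/mol; this step is itself among the 66 steps counted.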